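`C[C:6](=O)/[C:8](N)=[CH:2]\[OH:4]`

Student: If I quote a barrier for this fragmentation, how does the number depend on the level at which it is evaluated?

Tutor: Begin with the ring of atoms in which the bonds change. At the saddle point the reacting atoms O4, C2, C8 and C6 form a ring of four atoms. Now read the starting structure, `C[C:6](=O)/[C:8](N)=[CH:2]\[OH:4]`. The hydroxyl oxygen O4 sits on C2, C2 is doubly bonded to C8, and C8 carries both the amino group and the acetyl carbon C6. On the other side of the arrow stand `C[C:6](=O)[OH:4]` and `N[C:8]#[CH:2]`. In the acid, O4 is attached to C6, so C6-O4 forms. The acetyl group has left C8, so C6-C8 breaks. The oxygen has left C2, so C2-O4 breaks. In the drawn structures C8-C2 goes from a double bond to a triple bond. One molecule is thereby turned into two.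

The saddle point and the minima on both sides of it were optimised at B3LYP-D3(BJ)/def2-SVP. Each other level is a single point on those structures. What is open, then? How high is the barrier at the geometry's own level? What does each of the other levels give for it? Which way does each shift go, and by how much?

A convention comes before any energy: energies are given in electronic energy at B3LYP-D3(BJ)/def2-SVP in the gas phase, unless something else is named, and a barrier is counted from the minimum at the reactant end of the path.

Take the levels by name, beginning with the geometry's own level and its partner that lacks the dispersion term: with the saddle point and the minima on both sides kept as optimised at B3LYP-D3(BJ)/def2-SVP, the barrier in electronic energy above the minimum at the reactant end of the path in the gas phase comes to 76.9 kcal/mol at B3LYP-D3(BJ)/def2-SVP, 77.2 kcal/mol at B3LYP/def2-SVP, 78.2 kcal/mol at M06-2X/def2-TZVP and 75.6 kcal/mol at ωB97M-V/def2-TZVP.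

For the dispersion term alone, at B3LYP-D3(BJ)/def2-SVP, in electronic energy, the D3(BJ) dispersion term moves the barrier, counted from the minimum at the reactant end of the path, by 0.3 kcal/mol, which counts as about the same.

The fragmentation also has an energy balance between its two ends. At the geometry's own level the calculation finds a reaction energy in electronic energy between the minima at the two ends of the path at B3LYP-D3(BJ)/def2-SVP in the gas phase that comes to 19.6 kcal/mol. The dispersion-free partner yields a reaction energy in electronic energy between the minima at the two ends of the path at B3LYP/def2-SVP//B3LYP-D3(BJ)/def2-SVP in the gas phase that comes to 17.7 kcal/mol. Next in the order of names comes a reaction energy in electronic energy between the minima at the two ends of the path at M06-2X/def2-TZVP//B3LYP-D3(BJ)/def2-SVP in the gas phase that comes to 15.5 kcal/mol. The remaining level has a reaction energy in electronic energy between the minima at the two ends of the path at ωB97M-V/def2-TZVP//B3LYP-D3(BJ)/def2-SVP in the gas phase that comes to 16.2 kcal/mol.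

Now the shifts of the barrier against the geometry's own level, in the same order of levels. For the one, in electronic energy in the gas phase, the change from B3LYP-D3(BJ)/def2-SVP to M06-2X/def2-TZVP//B3LYP-D3(BJ)/def2-SVP raises the barrier, counted from the minimum at the reactant end of the path, by 1.3 kcal/mol. For the other, in electronic energy in the gas phase, the change from B3LYP-D3(BJ)/def2-SVP to ωB97M-V/def2-TZVP//B3LYP-D3(BJ)/def2-SVP lowers the barrier, counted from the minimum at the reactant end of the path, by 1.3 kcal/mol.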